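`[CH:9]#[N+:4][CH2-:5].COC(=O)c1ccc([C:1]#[CH:6])cc1`

C9-C1 and C5-C6 are the two bonds to be made in `[CH:9]#[N+:4][CH2-:5].COC(=O)c1ccc([C:1]#[CH:6])cc1>>COC(=O)c1ccc([C:1]2=[CH:6][CH2:5][N:4]=[CH:9]2)cc1`.

As drawn, from left to right, this step is a 1,3-dipolar cycloaddition of a nitrile ylide to an alkyne.

Which bonds have to be broken? None breaks as drawn. What is gone is one bond from each of two triple bonds. C1-C6 is a triple bond on the left and a double bond on the right. N4 carries a triple bond to C9 on the left and a double bond to C9 on the right.

What is the first molecule on the left? The nitrile ylide `[CH:9]#[N+:4][CH2-:5]` is a chain of three heavy atoms, with N4 in the middle. C9 carries one hydrogen. N4 bears the formal positive charge. C5, the methylene end, carries two hydrogens and the formal negative charge.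

What is its partner? The alkyne `COC(=O)c1ccc([C:1]#[CH:6])cc1` has two different ends. C6 carries one hydrogen. C1 carries a benzene ring, and the methyl ester group stands para to C1 on that ring.

Which end of the ylide meets which end of the alkyne? C9 is bonded to C1, the alkyne carbon that bears the benzene ring. C5 is bonded to C6, the alkyne carbon that bears the hydrogen.

What stands on the right? The single product `COC(=O)c1ccc([C:1]2=[CH:6][CH2:5][N:4]=[CH:9]2)cc1` has no formal charges. It holds a five-membered ring with one nitrogen. C1 has no hydrogen, and its three partners are C6, C9 and the benzene ring. N4 carries no hydrogen.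

The two levels differ in how the energy is computed, not in the structures: the geometries are those of B3LYP-D3(BJ)/def2-SVP; the comparison is of electronic energies in the gas phase; by reaction energy is meant the difference between the separate, relaxed molecules of the two sides.

This step's reaction energy is -92.1 kcal/mol at B3LYP-D3(BJ)/def2-SVP and -86.8 kcal/mol at B3LYP-D3(BJ)/def2-TZVP; that is a shift of +5.3 kcal/mol.

Within the class, over 296 counted steps, the same change of level shifts the reaction energy by +5.6 kcal/mol in the median, by +5.1 kcal/mol to +6.4 kcal/mol in eight of ten; among those counted, this step lies inside that span.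

On a further step of the class, the reaction energy at B3LYP-D3(BJ)/def2-TZVP is estimated as the one at B3LYP-D3(BJ)/def2-SVP plus 5.6 kcal/mol; 0.8 kcal/mol is the margin, as far as that span reaches from the median; that margin is on the change of level alone.

For this step the rule yields -92.1 kcal/mol plus 5.6 kcal/mol, that is -86.5 kcal/mol, where B3LYP-D3(BJ)/def2-TZVP gives -86.8 kcal/mol; the difference, 0.3 kcal/mol, is inside the margin.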